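Question: how high is the barrier of the step that takes `C[Si](C)(C)C[C@H]1C=CCN=N1` to `C=C/C=C/C[Si](C)(C)C` and `N#N`, and what does its transition state look like?

A forecaster answering this saw the structures, the bonds that change, the level and the medium, and it saw no number of the calculation. With labels, the reactant is `C[Si](C)(C)C[C@H:9]1[CH:3]=[CH:8][CH2:6][N:1]=[N:2]1`. Its six-membered ring runs C9, C3, C8, C6, N1, N2 and back to C9, with one double bond between C3 and C8 and another between N1 and N2. C9 carries the trimethylsilylmethyl group and one hydrogen, while C6 carries two hydrogens. C9-N2 and C6-N1 break. C9-C3 and C8-C6 each rise to a double bond, C3-C8 drops to a single bond, and the two nitrogen atoms leave as dinitrogen, joined by a triple bond. The step drawn here, read from left to right, is a retro-Diels-Alder loss of dinitrogen from a 3,6-dihydropyridazine to a diene.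

The forecaster reasoned that the step had a large driving force. It argued that the nitrogen triple bond and the conjugated diene would be far more stable than the ring with its two single bonds to nitrogen. From that driving force one would expect a transition state resembling the reactant, and the forecaster concluded that the position would be early. The two breaking bonds should then have stretched only moderately past their lengths in the ring. The forecaster judged that these two bonds were not equivalent. It reasoned that the carbon-silicon bond one atom away from C9 would support the electron deficiency or radical character developing at that carbon. C6, with only hydrogens on it, should get no such support. The forecaster concluded that C9-N2 should run ahead and be noticeably longer than C6-N1 at the transition state. The forecaster thought that the intrinsic ease of releasing dinitrogen would count for the barrier above all, with the silyl group lowering it slightly.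

Now the transition state itself. The optimised saddle point has a single imaginary frequency of 510i cm-1, and the path runs in one stage. Take the carbon-nitrogen bond at the substituted end of the ring: the calculation has C9-N2 measuring 1.53 Å at the reactant end of the path and C9-N2 measuring 1.85 Å at the transition state. The forecast of 2.22 Å for C9-N2 is 0.37 Å longer than the calculated value. At the methylene end the pair of values is C6-N1 measuring 1.51 Å at the reactant end of the path and C6-N1 measuring 1.78 Å at the transition state. The forecast of 2.05 Å for C6-N1 is 0.27 Å longer than the calculated value. Set side by side, C6-N1 at the transition state, 1.78 Å, is shorter than C9-N2, 1.85 Å.

Bond orders come next. The bond orders are of Wiberg's kind, in the IAO basis and the charges are IAO charges, at B3LYP-D3(BJ)/def2-SVP. For the two breaking bonds the saddle point has a bond order of 0.57 for C9-N2 at the transition state and a bond order of 0.63 for C6-N1. The ring carbons carry a bond order of 1.25 for C9-C3, a bond order of 1.26 for C8-C6 and a bond order of 1.60 for C3-C8. The nitrogen pair stands at a bond order of 2.33 for N1-N2. How far has each breaking bond come? C9-N2 stands at 38% of its change in bond order, and C6-N1 stands at 33% of its change in bond order. The two breaking bonds have made 36% of their change in bond order on average. The blind forecast that the transition state would be early holds: the saddle point is early.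

The energy remains. What follows is electronic energy at ωB97M-V/def2-TZVP on geometries from B3LYP-D3(BJ)/def2-SVP in the gas phase wherever nothing else is named, with each barrier counted from the reactant at its lowest located minimum. For the overall step the calculation arrives at a reaction energy in electronic energy between the separate, relaxed molecules of the two sides at ωB97M-V/def2-TZVP//B3LYP-D3(BJ)/def2-SVP in the gas phase that comes to -38.2 kcal/mol. The saddle point itself stands at a 10.5 kcal/mol barrier in electronic energy above the reactant at its lowest located minimum at ωB97M-V/def2-TZVP//B3LYP-D3(BJ)/def2-SVP in the gas phase. The blind forecast of 28.0 kcal/mol for the barrier in electronic energy above the reactant at its lowest located minimum at ωB97M-V/def2-TZVP//B3LYP-D3(BJ)/def2-SVP in the gas phase lies 17.5 kcal/mol over the calculated value.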